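Let us put the two structures on the board, `O[O:8][C:3](=[O:4])[C:7](O)=[CH2:1]` on the left and `O[O:8][CH2:1][C:7](O)=[C:3]=[O:4]` on the right, and begin where the forecaster began. The forecaster pictured an oxygen walking across a three-carbon unit. O8 is bonded to the acyl carbon C3 on the left and to the methylene carbon C1 on the right, with C7 and its hydroxyl group between the two. The forecaster reasoned that O8 could use a lone pair and be partly bonded to both end carbons at once in a four-centre arrangement. It thought that an arrangement of this kind should be costly to reach, and that giving up the conjugation of the carbonyl group at C3 would add to the cost. The forecaster argued that the ketene product should be the poorer structure of the two, so it expected a saddle point past the midpoint. It expected the old carbon-oxygen bond to be stretched a good way there, and it expected the new one to be a little shorter than the old one.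

Now we go through the same points with the calculation. We read the drawing once more, so that we know which bonds to ask about. C1-O8 forms. C3-O8 breaks. C7-C1, drawn double on the left, drops to a single bond, and C3-C7, drawn single on the left, rises to a double bond. At the saddle point O8, C3, C7 and C1 make up a four-membered ring, and O4 stands outside it on C3.

We start with geometry. For the new bond the optimised saddle point has a C1-O8 distance of 1.91 Å at the transition state. The forecast of 1.95 Å for C1-O8 is 0.04 Å longer than the calculated value and counts as a hit. Next we look at the old bond, where the same structure has a C3-O8 distance of 1.80 Å. On that distance, the forecast of 2.00 Å for C3-O8 is 0.20 Å longer than the calculated value. The guess that the new bond would be a little shorter than the old one does not hold: the new bond is the longer of the two.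

How far along are these two bonds? A word on definitions before we answer: by bond order is meant the Wiberg bond order in the IAO basis, by charge the IAO charge, at B3LYP-D3(BJ)/def2-SVP. With that settled, C1-O8 stands at 48% of its change in bond order at the transition state, and C3-O8 stands at 55% of its change in bond order. As for where the saddle point sits on the path, the blind forecast that the transition state would be late does not hold: the transition state is central.

What remains on our board is the height of the climb. We fix the convention: what follows is electronic energy at ωB97M-V/def2-TZVP on geometries from B3LYP-D3(BJ)/def2-SVP in the gas phase wherever nothing else is named, with each barrier counted from the minimum at the reactant end of the path. For the walk of O8 from C3 to C1 the calculation gives a barrier in electronic energy above the minimum at the reactant end of the path at ωB97M-V/def2-TZVP//B3LYP-D3(BJ)/def2-SVP in the gas phase that comes to 73.1 kcal/mol. Set beside this number, the blind forecast of 42.0 kcal/mol for the barrier in electronic energy above the minimum at the reactant end of the path at ωB97M-V/def2-TZVP//B3LYP-D3(BJ)/def2-SVP in the gas phase lies 31.1 kcal/mol under the calculated value.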